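Same two starting structures on both paths, the azide `COC(=O)[N:5]=[N+:9]=[N-:7]` and the alkene `CNC(=O)[CH:8]=[CH2:3]`; what differs is which end meets which. In the azide, N5 carries the methoxycarbonyl group, N9 stands in the middle with the formal plus charge, and N7 is the terminal nitrogen with the formal minus charge. In the alkene, C8 carries the methylamide group and C3 is the bare methylene end. Each molecule offers two ends to the other, and there are two ways to pair them. Either way two bonds form and a ring of five atoms closes, with three nitrogens and two carbons in it.

On what I will call the terminal nitrogen path, the substituted carbon C8 goes to N7: `COC(=O)[N:5]=[N+:9]=[N-:7].CNC(=O)[CH:8]=[CH2:3]>>CNC(=O)[C@@H:8]1[N:7]=[N:9][N:5](C(=O)OC)[CH2:3]1`. N5-C3 and N7-C8 form. On the substituted nitrogen path, C8 goes to N5: `COC(=O)[N:5]=[N+:9]=[N-:7].CNC(=O)[CH:8]=[CH2:3]>>CNC(=O)[C@@H:8]1[N:5](C(=O)OC)[N:9]=[N:7][CH2:3]1`. Here N5-C8 and N7-C3 form. On both, C3-C8 drops to a single bond and N5-N9 drops to a single bond.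

Open questions for later me: how far has each new bond come at each transition state, how high is each barrier, do the two barriers separate, and what differs between the two saddle points?

Geometry comes up now. Each transition state has its reacting atoms in a ring of five atoms, and each is s-cis: the non-reacting carbonyl group on C8 has its oxygen on the same side of its bond to C8 as the double bond between C3 and C8. The optimised structure on the terminal nitrogen path shows N5-C3 at 2.09 Å and N7-C8 at 2.24 Å at the transition state of the substituted carbon at terminal nitrogen path. A note on how the progress of a bond is counted: bond orders are Wiberg bond orders in the IAO basis, at B3LYP-D3(BJ)/def2-SVP. N5-C3 stands at 36% of its change in bond order at the transition state of the substituted carbon at terminal nitrogen path, and N7-C8 stands at 32% of its change in bond order.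

Over to the substituted nitrogen path, where the saddle point shows N5-C8 at 2.20 Å and N7-C3 at 2.10 Å at the transition state of the substituted carbon at substituted nitrogen path. N5-C8 stands at 29% of its change in bond order, and N7-C3 stands at 38% of its change in bond order.

How high are the two barriers? Unless something else is named, barriers are counted from the separated molecules and given in electronic energy, in the gas phase, at ωB97M-V/def2-TZVP//B3LYP-D3(BJ)/def2-SVP. The barrier in electronic energy above the separated molecules at ωB97M-V/def2-TZVP//B3LYP-D3(BJ)/def2-SVP in the gas phase on the substituted carbon at terminal nitrogen path, 17.6 kcal/mol, and that on the substituted carbon at substituted nitrogen path, 17.4 kcal/mol, are about the same.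

Do the two paths separate? The barrier in electronic energy above the separated molecules at ωB97M-V/def2-TZVP//B3LYP-D3(BJ)/def2-SVP in the gas phase of the substituted carbon at substituted nitrogen path and that of the substituted carbon at terminal nitrogen path lie 0.2 kcal/mol apart, which counts as about the same. The substituted carbon at substituted nitrogen path and the substituted carbon at terminal nitrogen path lie too close to name a winner.

Now the saddle points, one question at a time. How do the two new bonds stand against each other on the terminal nitrogen path? N5-C3 at the transition state of the substituted carbon at terminal nitrogen path, 2.09 Å, is shorter than N7-C8, 2.24 Å, and at the transition state of the substituted carbon at terminal nitrogen path, N5-C3 and N7-C8 are about equally far along. The same question goes to the substituted nitrogen path. N7-C3 at the transition state of the substituted carbon at substituted nitrogen path, 2.10 Å, is shorter than N5-C8, 2.20 Å.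

Where do the saddle points stand between the two ends of the path? The transition state is early in both paths.

The two product rings differ in the neighbour of C8: N7 in one, N5 in the other. What does the calculation say of the two rings? The reaction energy in electronic energy between the separate, relaxed molecules of the two sides at ωB97M-V/def2-TZVP//B3LYP-D3(BJ)/def2-SVP in the gas phase on the substituted carbon at substituted nitrogen path, -33.8 kcal/mol, is lower than that on the substituted carbon at terminal nitrogen path, -32.6 kcal/mol.

One more look at the barriers, from the level that produced the geometries. The barrier in electronic energy above the separated molecules at B3LYP-D3(BJ)/def2-SVP in the gas phase on the substituted carbon at terminal nitrogen path, 10.6 kcal/mol, is higher than that on the substituted carbon at substituted nitrogen path, 9.0 kcal/mol.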